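Look at what sits around the reacting atoms: `C/C(C1OCCO1)=[C:7]1/[CH2:8][C:2](=O)[O:4]1>>CC(C1OCCO1)=[C:7]=[CH2:8].O=[C:2]=[O:4]`. The step drawn here, read from left to right, is a loss of carbon dioxide from a 4-alkylidene beta-lactone to an allene. What does the reactant hold? It holds a four-membered ring of C7, C8, C2 and O4. C2 is the carbonyl carbon of the lactone and carries a second oxygen, outside the ring, besides O4. C8 is a methylene carbon that joins C2 to C7, and O4 closes the ring from C2 to C7. And what stands on C7? An exocyclic double bond leads to a carbon bearing a methyl group and a dioxolane ring, attached through the carbon between its two oxygens. Which bonds change? Two bonds break: C8-C2 and O4-C7. The ring opens, and one molecule becomes two. What is new in the products? C8-C7 rises to a double bond, and C7 now bears double bonds to both its carbon neighbours, with C8 as the methylene end of the allene. C2-O4 rises to a double bond, and C2 departs as carbon dioxide with its two oxygens. Counted from the reactant at its lowest located minimum: electronic energies, gas phase, geometries from B3LYP-D3(BJ)/def2-SVP throughout. The barrier of this step: 46.4 kcal/mol at B3LYP-D3(BJ)/def2-SVP; 42.3 kcal/mol at B3LYP-D3(BJ)/def2-TZVP; the move, -4.1 kcal/mol. For that change the class's median is -3.6 kcal/mol over 60 steps computed alike; eight of ten lie between -4.1 kcal/mol and -2.8 kcal/mol; this step lies at the lower edge of that span. Add the class's median to a barrier at B3LYP-D3(BJ)/def2-SVP: in eight of ten or more of these steps the sum lay within 0.8 kcal/mol of the barrier at B3LYP-D3(BJ)/def2-TZVP; on a next step of the class allow for as much. On this step itself the barrier at B3LYP-D3(BJ)/def2-SVP lies 4.1 kcal/mol from the one at B3LYP-D3(BJ)/def2-TZVP; the median added brings it to 42.8 kcal/mol, 0.5 kcal/mol away: within the allowance. The 60 steps counted include this step. B3LYP-D3(BJ)/def2-TZVP puts this step's barrier too low: on the same geometries ωB97M-V/def2-TZVP gives 50.4 kcal/mol.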